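The bonds at stake lie around the cobalt of an alkene hydride complex, which passes here to its alkyl form: `[CoH:1]<-1(<-[C-:2]#[O+])(<-[C-]#[O+])(<-[P:4](c2ccccc2)(c2ccccc2)c2ccccc2)<-[CH2:5]=[CH:3]1CNc1nc2c(c(n1)Nc1ccc(F)cc1)cnn2C>>[Co:1]([C@@H:3]([CH3:5])CNc1nc(c2c(n(nc2)C)n1)Nc1ccc(F)cc1)(<-[C-]#[O+])(<-[C-:2]#[O+])<-[P:4](c1ccccc1)(c1ccccc1)c1ccccc1`

C5-H1 forms, and Co1-H1 and Co1-C5 pass into an agostic contact. In kind, the step is an insertion of an alkene into a cobalt-hydrogen bond that gives the branched alkyl. In the starting complex Co1 holds triphenylphosphine and two carbon monoxide ligands, along with hydride H1 and the alkene carbons C3 and C5, of which C5 is the terminal one. An arrow marks a ligand atom that lends electrons to the metal, and neighbouring carbons with arrows are held side-on as one unit. Alkene carbon C3 carries an aminomethyl group whose nitrogen sits on a methylated pyrazolopyrimidine, a fused ring system that also bears a fluoroanilino group. The origin of energies and geometries is a neural network potential named OrbMol v2; OrbMol v2 approximates ωB97M-V/def2-TZVPD, and a small network taught at that level on like steps corrected geometries and energies alike. All three points were calculated as singlets.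

The forecaster had the drawing, the kind of step, the method and a note on the starting form, but no number. The forecaster read the metal as a saturated hydride holding the alkene side-on, and it judged that the carbon monoxide ligands withdrew electron density and kept the hydride fairly mobile. It reasoned that triphenylphosphine, the stronger donor, strengthened back-donation into the alkene and held it more firmly, which placed the barrier somewhat above that of an all-carbonyl analogue. It expected the alkene to turn into line with Co1-H1 first, at a real cost in back-bonding, and it counted that cost inside the barrier because the energy started from the unaligned minimum. The forecaster judged that hydrogen went to the terminal carbon C5 while C3 ended up on cobalt, which pushed the aminomethyl substituent toward the large phosphine and added a modest penalty. It reasoned that the neutral, electron-rich metal gave a hydride shift with little charge separation, and that an agostic contact from the new C5-H1 bond stabilised the unsaturated alkyl, leaving the step mildly uphill or near thermoneutral. It therefore expected a moderate barrier and a saddle point early to central, with Co1-H1 stretched only slightly and C5-H1 still long, as the hydrogen stayed near the metal until late.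

Values are gas-phase electronic energy, measured from the first minimum. The calculation found a barrier that comes to 10.2 kcal/mol. The barrier belongs to a single initial conformer. The guess for the barrier, 13.0 kcal/mol, turned out 2.8 kcal/mol too high. The end minus the start comes to -0.6 kcal/mol, and the two count as level. Zero-point energy is left out of the electronic energies, and a hydrogen moves in this step.

The geometry of the transfer comes next. C5-H1 is 1.68 Å at the top of the barrier and 1.17 Å in the final form. The forecast of 1.70 Å for C5-H1 in the transition structure ended up 0.02 Å too long. Co1-H1 passes from 1.47 Å through 1.49 Å at the top of the barrier to 1.75 Å. The guess for Co1-H1 at the transition state, 1.53 Å, came out 0.04 Å too long. Co1-C5 runs from 2.07 Å through 2.10 Å at the top of the barrier to 2.21 Å. In the starting form C3-C5 is 1.39 Å, at the top of the barrier 1.40 Å, in the final form 1.50 Å. At the top of the barrier Co1-C3 is 2.06 Å, in the final form 1.96 Å. The angle C3-Co1-H1 measures 87° at the top of the barrier. The alkene starts turned across the bond from Co1 to H1 and has not fully lined up at the transition state. At the end H1 and C5 are held by Co1 in an agostic contact, which the drawing leaves out. On Co1, P4 starts beside H1, and at the end it still stands beside H1. Co1-C2 passes from 1.81 Å in the starting form to 1.77 Å at the top of the barrier and to 1.75 Å in the final form. Forms with the ligands rearranged were not computed. No other reactive group of the molecule was tested. The drawing fixed which carbon ends on cobalt, and the calculation did not choose it.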